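`C=C/[CH:9]=[N+:7](/C)[O-:1].C1[CH:2]=[CH:6]1`

Two bonds have to be made here: C9-C2 forms and O1-C6 forms. They join `C=C/[CH:9]=[N+:7](/C)[O-:1]` to `C1[CH:2]=[CH:6]1`. On the way C9-N7 drops to a single bond and C2-C6 drops to a single bond. The outcome is `C=C[C@@H:9]1[N:7](C)[O:1][C@H:6]2C[C@@H:2]12`.

What does the product look like as drawn? C9, N7, O1, C6 and C2 make up a new ring of five atoms. It shares the edge C2-C6 with the three-membered carbon ring that the second molecule brought along. The vinyl group stays on C9 and the methyl group stays on N7.

What is the arrangement at the top of the climb? At the saddle point the reacting atoms form a ring of five atoms, and the approach is endo.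

How high is the barrier, and can one saddle point have several barriers? A convention is needed before any number means something: unless something else is named, an energy here is an electronic energy at ωB97M-V/def2-TZVP on geometries from B3LYP-D3(BJ)/def2-SVP in the gas phase, and a barrier is counted from the separated molecules.

What does that convention yield? For this cycloaddition the calculation gives a barrier of 9.3 kcal/mol in electronic energy above the separated molecules at ωB97M-V/def2-TZVP//B3LYP-D3(BJ)/def2-SVP in the gas phase.

From where else can the count begin? With the other starting point, the same saddle point stands for a barrier of 14.4 kcal/mol in electronic energy above the complex of the two partners at ωB97M-V/def2-TZVP//B3LYP-D3(BJ)/def2-SVP in the gas phase.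

How far apart do the two zeros lie at the level of the geometries? There, counted from the complex of the two partners the barrier in electronic energy at B3LYP-D3(BJ)/def2-SVP in the gas phase is 6.6 kcal/mol higher than counted from the separated molecules. Keep basis-set superposition in mind: with a double-zeta basis, partners that sit close use each other's basis functions, so the complex and the saddle point both come out a few kcal/mol too low relative to the separated molecules.

What do other levels make of the same geometries? Set side by side, the barrier in electronic energy above the separated molecules in the gas phase, always with the saddle point and the minima on both sides as optimised at B3LYP-D3(BJ)/def2-SVP, comes to 5.5 kcal/mol at B3LYP-D3(BJ)/def2-SVP, 8.7 kcal/mol at M06-2X/6-311+G(d,p), 6.4 kcal/mol at M06-2X/6-31G(d), 10.5 kcal/mol at ωB97X-D/6-311+G(d,p) and 9.3 kcal/mol at ωB97M-V/def2-TZVP.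

How does each of them stand against the level at which the geometries were optimised? With one functional and its compact basis, going from B3LYP-D3(BJ)/def2-SVP to M06-2X/6-31G(d)//B3LYP-D3(BJ)/def2-SVP, in electronic energy in the gas phase, moves the barrier, counted from the separated molecules, by 1.0 kcal/mol, which counts as about the same. With the extended basis, going from B3LYP-D3(BJ)/def2-SVP to M06-2X/6-311+G(d,p)//B3LYP-D3(BJ)/def2-SVP, in electronic energy in the gas phase, raises the barrier, counted from the separated molecules, by 3.3 kcal/mol. For the remaining functional, going from B3LYP-D3(BJ)/def2-SVP to ωB97X-D/6-311+G(d,p)//B3LYP-D3(BJ)/def2-SVP, in electronic energy in the gas phase, raises the barrier, counted from the separated molecules, by 5.0 kcal/mol.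

What does a surrounding medium do to the barrier? In one description, going from the gas phase to a conductor-like polarizable continuum model of toluene at B3LYP-D3(BJ)/def2-SVP, in electronic energy, raises the barrier, counted from the separated molecules, by 1.5 kcal/mol. In the other, going from the gas phase to the SMD (solvation model based on density) continuum model of toluene at B3LYP-D3(BJ)/def2-SVP, in electronic energy, raises the barrier, counted from the separated molecules, by 2.1 kcal/mol.

And the second solvent, in the same two descriptions? Here going from the gas phase to a conductor-like polarizable continuum model of acetonitrile at B3LYP-D3(BJ)/def2-SVP, in electronic energy, raises the barrier, counted from the separated molecules, by 2.8 kcal/mol. Finally, going from the gas phase to the SMD (solvation model based on density) continuum model of acetonitrile at B3LYP-D3(BJ)/def2-SVP, in electronic energy, raises the barrier, counted from the separated molecules, by 2.6 kcal/mol.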